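Question: how closely can the barrier of the rearrangement `[H]/N=[C:9](\[NH:6][C:1](=C)N)[NH:2]C>>[H]/N=[C:9](\[NH-:6])[N@H+:2](C)[C:1](=C)N` be estimated from related reactions before the case itself is treated?

Answer. Begin with the bonds. In the reactant `[H]/N=[C:9](\[NH:6][C:1](=C)N)[NH:2]C` the carbon C1, which carries a terminal methylene group and an amino group, is bonded to N6. N6 is bonded to C9, and C9 is also bonded to N2, the nitrogen with the methyl group. In the product `[H]/N=[C:9](\[NH-:6])[N@H+:2](C)[C:1](=C)N` C1 is attached to N2. One bond, N2-C1, forms, and one bond, N6-C1, breaks. As drawn, N2 ends with a positive formal charge and N6 with a negative formal charge. The atoms C1, N6, C9 and N2 are the reacting atoms, and they form a ring of four atoms at the transition state. Which other reactions change the same bonds?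

The class is defined by the bonds that form, break and change their bond order (N2-C1 forms, N6-C1 breaks, and N2-C9 and N6-C9 change their bond order), by one reactant molecule and by the RGD1 data set, computed anew at B3LYP-D3(BJ)/def2-SVP; nothing else is shared by rule. The numbers of the class are counted over 38 of the reactions of this class from the RGD1 data set that we have computed anew, each with a path of our own that joins its two ends.

How close does such a collection come when it is used as a predictor? Before an energy is named, the convention: energies are given in electronic energy at ωB97M-V/def2-TZVP//B3LYP-D3(BJ)/def2-SVP in the gas phase, unless something else is named, and a barrier is counted from the minimum at the reactant end of the path. Tested on its own members, the card shows a mean absolute error of 16.0 kcal/mol for the card's own estimate of the barrier in electronic energy (the median of the other members), each member left out in turn.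

Where does the collection lie on the energy scale? Its anchor is a median barrier of the class of 57.8 kcal/mol in electronic energy above the minimum at the reactant end of the path. The spread around that value is marked at one end by a 10th-percentile barrier of the class of 24.8 kcal/mol and at the other end by a 90th-percentile barrier of the class of 72.7 kcal/mol.

What does this give for the present rearrangement? For the barrier, the class card's estimate of 57.2 kcal/mol for the barrier in electronic energy above the minimum at the reactant end of the path at ωB97M-V/def2-TZVP//B3LYP-D3(BJ)/def2-SVP in the gas phase, made without this reaction, came out 5.9 kcal/mol too low.

The reference for that statement is the treatment of the case itself. Along its own path the calculation finds a 63.1 kcal/mol barrier in electronic energy above the minimum at the reactant end of the path at ωB97M-V/def2-TZVP//B3LYP-D3(BJ)/def2-SVP in the gas phase. How does the charge-separated product stand against the reactant? The two ends of the path are separated by a reaction energy of 28.0 kcal/mol in electronic energy between the minima at the two ends of the path at ωB97M-V/def2-TZVP//B3LYP-D3(BJ)/def2-SVP in the gas phase.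

The lengths come next. How long are the forming and the breaking bond at the saddle points of the collection? For the forming bond the range is marked by a 10th-percentile N2-C1 length of 1.57 Å at the transition states of the class and a 90th-percentile N2-C1 length of 2.02 Å. For the breaking bond the card has a 10th-percentile N6-C1 length of 1.58 Å. Applied to the forming bond of this rearrangement, the class card's estimate of 1.73 Å for N2-C1 at the transition state, made without this reaction, came out 0.01 Å too long. For the breaking bond, the class card's estimate of 1.74 Å for N6-C1 at the transition state, made without this reaction, came out 0.01 Å too short. The optimised saddle point of this reaction has lengths of 1.72 Å for N2-C1 and 1.75 Å for N6-C1 at the transition state. How do the two distances compare? In the four-atom ring, N2-C1 at the transition state, 1.72 Å, and N6-C1, 1.75 Å, are about the same. Where on the path does this structure lie? By its geometry, the saddle point is central. One question on the two bonds is left, namely which of them has changed further, and for it a scale is needed: bond orders are Wiberg bond orders in the IAO basis, at B3LYP-D3(BJ)/def2-SVP. On that scale, at the transition state, N2-C1 is further along than N6-C1.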